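I take the drawing first: `Br[C:2]([CH:7]=[CH2:9])=[CH2:1].C/[N:4]=[CH:8]/c1ccccc1Cl>>C[N:4]1[CH2:9][CH:7]=[C:2](Br)[CH2:1][C@H:8]1c1ccccc1Cl`. The forecaster reasoned that the imine was not activated by any group on nitrogen. I hold that thought and fix the basics. As drawn, from left to right, this step is a hetero-Diels-Alder reaction of a diene with a heterodienophile. Partner A is `[CH2:9]=[CH:7][C:2](=[CH2:1])Br`, which bears C1, C2, C7 and C9, and partner B is `C/[N:4]=[CH:8]/c1ccccc1Cl`, which bears N4 and C8.

Now I read the structures. Two bonds must form: C1-C8 and C9-N4. C8-N4 drops to a single bond. C1-C2 drops to a single bond. C7-C9 drops to a single bond as well. C2-C7 rises to a double bond. The product ring holds six atoms: N4, C9, C7, C2, C1 and C8. The bromine stays on C2. That much I can commit to from the drawing alone.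

Back to the forecaster. It reasoned that the methyl on nitrogen was only mildly donating. It thought the aryl group on C8 would be conjugated but only a modest polarizer. The forecaster argued that the bromine would slightly lower the electron density of partner A. It assumed that the bromine would not strongly bias either terminus. The forecaster concluded that the two partners were poorly matched. With no acid present, the barrier should pay for that mismatch. The forecaster guessed a number for it.

Then the shape of the saddle point. The forecaster judged C8 to be the electrophilic end of the imine. It expected C1 to attack C8 with the more developed bond. It expected N4, the nucleophilic end, to trail in bonding to C9. The forecaster guessed a number for each of these two lengths. It pictured both bonds as still stretched past their final lengths. It assumed that charge reorganization would already be underway. The forecaster concluded that the transition state would be central.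

Now the calculation. The transition state is exo, with a ring of six reacting atoms. I take the lengths one at a time. The optimised structure has C1-C8 measuring 2.69 Å at the transition state. The forecast of 2.15 Å for C1-C8 came out 0.54 Å too short. I move to the other new bond, and there the structure has C9-N4 measuring 1.85 Å. The forecast of 2.40 Å for C9-N4 came out 0.55 Å too long. For scale, the path ends with C1-C8 measuring 1.55 Å at the product end of the path and C9-N4 measuring 1.47 Å.

Lengths alone leave me wanting a second measure. Charges are IAO charges and bond orders are Wiberg bond orders in the IAO basis, at B3LYP-D3(BJ)/def2-SVP. The bond order of C9-N4 at the transition state, 0.54, is larger than that of C1-C8, 0.18. C1-C8 has covered 18% of the way to its product bond order at the transition state. C9-N4 has covered 54% of the way to its product bond order. On average the two forming bonds stand at 36% of their change in bond order. The blind forecast that the transition state would be central does not hold: the saddle point is early. Along the path C1-C8 lags behind C9-N4. I check the motion itself. The saddle point has a single imaginary frequency of 477i cm-1. Of the stretching of the two forming bonds in the imaginary mode, C9-N4 makes up 92%.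

Next I read the carbon chain of partner A. The calculation assigns it a bond order of 1.62 for C1-C2 at the transition state, a bond order of 1.31 for C2-C7 and a bond order of 1.35 for C7-C9. The imine side shows a bond order of 1.54 for C8-N4. Charge is the next thing to settle. Partner A has taken up 0.06 e of charge at the transition state, and partner B has given up 0.06 e of charge at the transition state.

Now I turn to energy. What follows is electronic energy at ωB97M-V/def2-TZVP on geometries from B3LYP-D3(BJ)/def2-SVP in the gas phase, with each barrier counted from the separated molecules, wherever nothing else is named. The step as a whole carries a reaction energy of -34.1 kcal/mol in electronic energy between the separate, relaxed molecules of the two sides at ωB97M-V/def2-TZVP//B3LYP-D3(BJ)/def2-SVP in the gas phase. What does reshaping the partners cost? The electronic distortion energy of partner B at B3LYP-D3(BJ)/def2-SVP in the gas phase, 4.9 kcal/mol, is smaller than that of partner A, 19.4 kcal/mol. The 19.4 kcal/mol of electronic energy to distort partner A, the 4.9 kcal/mol of electronic energy to distort partner B and the electronic interaction energy of -11.7 kcal/mol between them add up to the barrier of 12.6 kcal/mol in electronic energy above the separated molecules at B3LYP-D3(BJ)/def2-SVP in the gas phase.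

I try a change of medium. At B3LYP-D3(BJ)/def2-SVP, in electronic energy, the SMD (solvation model based on density) continuum model of acetonitrile in place of the gas phase moves the barrier, counted from the separated molecules, by 0.1 kcal/mol: the two values count as about the same. Then I swap the method on the same structures. With the saddle point and the minima on both sides kept as optimised at B3LYP-D3(BJ)/def2-SVP, the barrier in electronic energy above the separated molecules in the gas phase comes to 12.6 kcal/mol at B3LYP-D3(BJ)/def2-SVP, 24.6 kcal/mol at B3LYP/6-31G(d), 13.0 kcal/mol at B3LYP-D3(BJ)/6-31G(d), 13.8 kcal/mol at PBE0-D3(BJ)/def2-TZVP and 19.7 kcal/mol at ωB97M-V/def2-TZVP. The blind forecast of 28.0 kcal/mol for the barrier in electronic energy above the separated molecules at ωB97M-V/def2-TZVP//B3LYP-D3(BJ)/def2-SVP in the gas phase came out 8.3 kcal/mol too high.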